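Start with what the drawings alone allow. The first partner, `Br[C:3]#[N+:9][O-:4]`, is a chain of three reacting atoms: C3, N9 and O4. C3 carries a bromine and is triply bonded to N9; N9 bears a formal positive charge and O4 a formal negative one. The second partner, `COC(=O)[C:7](SC)=[CH2:2]`, is an alkene. Its carbon C7 carries both a methyl ester group and a methylthio group, while C2 is a plain methylene end with nothing but hydrogens on it.

The product, `COC(=O)[C@:7]1(SC)[C:3](Br)=[N:9][O:4][CH2:2]1`, says what has to happen. C3-C7 forms and O4-C2 forms, so a ring of five atoms closes. In the drawn ring C3-N9 drops to a double bond and C7-C2 drops to a single bond. C7 ends up with four different neighbours: the ester group, the sulfur, C3 and C2.

That much is bookkeeping. What remains open cannot be read from a drawing. How high is the climb? Where on the path does the transition state lie? Do the two new bonds change as a pair, or does one go and the other wait? One end of the alkene is doubly substituted and the other bare, so the last question deserves a number and not an opinion.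

Two conventions have to be fixed, or the numbers mean nothing. For energies, barriers are counted from the complex of the two partners; unless something else is named they are given in electronic energy, in the gas phase, at B3LYP-D3(BJ)/def2-SVP. For bonding, bond orders are Wiberg bond orders in the IAO basis and charges are IAO charges.

Now walk from the reactant end. The thing to check on the way up is the pair of gaps between the partners, carbon to carbon and oxygen to carbon, each with its bond order. In the calculation, 24% into the stretch of the path in which the bonds change, the electronic energy at B3LYP-D3(BJ)/def2-SVP in the gas phase stands at 13.5 kcal/mol above the complex of the two partners; C3-C7 is 2.41 Å long (bond order 0.15), O4-C2 is 2.30 Å long (0.17).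

Where is the top? On the computed path the transition state comes at 34% of the stretch of the path in which the bonds change. At that saddle point the reacting atoms form a ring of five atoms. How high does it stand? The path's own level yields a barrier in electronic energy above the complex of the two partners at B3LYP-D3(BJ)/def2-SVP in the gas phase that comes to 14.6 kcal/mol. A sceptic asks whether a second method on the same geometry says the same; it returns a barrier in electronic energy above the complex of the two partners at ωB97M-V/def2-TZVP//B3LYP-D3(BJ)/def2-SVP in the gas phase that comes to 17.2 kcal/mol.

Past the top, the place to look is the product end of the stretch, where the same two contacts can be compared with ordinary single bonds. There, 98% into the stretch of the path in which the bonds change, the electronic energy at B3LYP-D3(BJ)/def2-SVP in the gas phase stands at 28.1 kcal/mol below the complex of the two partners; C3-C7 is 1.63 Å long (bond order 0.90), O4-C2 is 1.56 Å long (0.88).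

The question of sequence is still unanswered, and two snapshots are not the whole path. What is needed is a comparison of the two bonds over the entire stretch. The analysis of the bond orders finds that along the path O4-C2 and C3-C7 change together.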